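Bonds to make in `[CH:1]#[N+:8][NH-:5].c1ccc([C:7](c2ncco2)=[O:3])cc1>>c1ccc([C@@:7]2(c3ncco3)[NH:5][N:8]=[CH:1][O:3]2)cc1`: C1-O3 and N5-C7. Two bonds form, and the new ring runs C7, N5, N8, C1, O3, which makes five atoms. O3-C7 drops to a single bond. C1-N8 is drawn triple on the left and double on the right. The formal charges on N8 and N5 are gone in the product, and C7 still carries its two rings.

The step drawn here, read from left to right, is a 1,3-dipolar cycloaddition of a nitrile imine to a carbonyl group.

Open questions for my later self: how high is the barrier of this one saddle point? Which kind of energy am I quoting, and where does the count start? Same saddle point, several numbers, so I need to keep them apart.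

Convention for these notes: barriers are counted from the separated molecules; unless something else is named they are given in electronic energy, in the gas phase, at ωB97M-V/def2-TZVP//B3LYP-D3(BJ)/def2-SVP. In the calculation the saddle point carries a 7.0 kcal/mol barrier in electronic energy above the separated molecules at ωB97M-V/def2-TZVP//B3LYP-D3(BJ)/def2-SVP in the gas phase.

Now the kinds of energy, one at a time. Zero-point energy is the vibrational energy that a molecule keeps even in its lowest vibrational state. With that term included, the computed value is an 8.0 kcal/mol barrier in electronic energy with zero-point energy above the separated molecules at ωB97M-V/def2-TZVP//B3LYP-D3(BJ)/def2-SVP in the gas phase. Enthalpy comes next, with a 7.4 kcal/mol barrier in enthalpy above the separated molecules at ωB97M-V/def2-TZVP//B3LYP-D3(BJ)/def2-SVP in the gas phase. Then free energy, where the calculation reaches a 19.8 kcal/mol barrier in free energy (harmonic, 1 atm) above the separated molecules at ωB97M-V/def2-TZVP//B3LYP-D3(BJ)/def2-SVP in the gas phase. Handling the low modes the Grimme way gives a 20.3 kcal/mol barrier in free energy (low modes after Grimme, 1 atm) above the separated molecules at ωB97M-V/def2-TZVP//B3LYP-D3(BJ)/def2-SVP in the gas phase. Switching the standard state to molar concentration, I get a 17.9 kcal/mol barrier in free energy (harmonic, 1 M) above the separated molecules at ωB97M-V/def2-TZVP//B3LYP-D3(BJ)/def2-SVP in the gas phase. That standard state plus the Grimme treatment leaves me with an 18.4 kcal/mol barrier in free energy (low modes after Grimme, 1 M) above the separated molecules at ωB97M-V/def2-TZVP//B3LYP-D3(BJ)/def2-SVP in the gas phase.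

Everything so far counts from the separated molecules. The two partners also form a complex, and that minimum at the reactant end of the path is a starting point of its own. How high is the saddle point from there? The electronic count comes to a 12.3 kcal/mol barrier in electronic energy above the complex of the two partners at ωB97M-V/def2-TZVP//B3LYP-D3(BJ)/def2-SVP in the gas phase. Enthalpy from the same zero stands at an 11.4 kcal/mol barrier in enthalpy above the complex of the two partners at ωB97M-V/def2-TZVP//B3LYP-D3(BJ)/def2-SVP in the gas phase. Free energy from that zero comes out as a 15.2 kcal/mol barrier in free energy (harmonic, 1 atm) above the complex of the two partners at ωB97M-V/def2-TZVP//B3LYP-D3(BJ)/def2-SVP in the gas phase. With the Grimme low modes, the complex is the base of a 14.1 kcal/mol barrier in free energy (low modes after Grimme, 1 atm) above the complex of the two partners at ωB97M-V/def2-TZVP//B3LYP-D3(BJ)/def2-SVP in the gas phase.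

Where does the step lead, once C1-O3 and N5-C7 exist?

The step has a reaction energy of -35.5 kcal/mol in electronic energy between the minima at the two ends of the path at B3LYP-D3(BJ)/def2-SVP in the gas phase. The path has a reaction energy of -46.2 kcal/mol in electronic energy between the minima at the two ends of the path at ωB97M-V/def2-TZVP//B3LYP-D3(BJ)/def2-SVP in the gas phase.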